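`CC(=O)[C@H:1]1[CH:5]=[CH:7][CH2:6][C:2](=O)[O:4]1`

Notes to self on the two ring openings. Each reactant is a six-membered cyclic ester with one ring double bond, and the drawings differ at one spot only. Going round the ring: C1, C5, C7, C6, C2, O4, back to C1. C2 is the ester carbonyl carbon, C6 a methylene, and C5 and C7 the alkene carbons. The group on C1 is what varies: acetyl in `CC(=O)[C@H:1]1[CH:5]=[CH:7][CH2:6][C:2](=O)[O:4]1`, 4-cyanophenyl in `N#Cc1ccc([C@@H:1]2[CH:5]=[CH:7][CH2:6][C:2](=O)[O:4]2)cc1`. That group sits directly on a reacting atom. In the acetyl member a carbonyl carbon is bonded to C1; in the other a benzene ring is, with the cyano group at its para position.

Reading the change off the drawings: C1-O4 and C6-C2 break, and carbon dioxide leaves. C6-C7 and C5-C1 rise to double bonds, C7-C5 drops to a single bond, and O4-C2 rises to a double bond. What remains is a diene carrying the group on C1: `C=C/C=C/C(C)=O` and `C=C/C=C/c1ccc(C#N)cc1`.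

What would the group do to C1? The forecaster reasoned that C1 would take on partial positive character as O4 pulled electron density away. It reasoned that an aryl ring could spread that charge through its pi system. The cyano group was thought to blunt this without removing it. The forecaster judged the acetyl group strongly withdrawing on the very carbon that would need to shed density. The forecaster expected the 4-cyanophenyl member to have the lower barrier, and it guessed a figure for the gap.

What follows is electronic energy at ωB97M-V/def2-TZVP on geometries from B3LYP-D3(BJ)/def2-SVP in the gas phase wherever nothing else is named, with each barrier counted from the reactant at its lowest located minimum. The direction: the blind forecast that the 4-cyanophenyl member would have the lower barrier holds: the barrier in electronic energy above the reactant at its lowest located minimum at ωB97M-V/def2-TZVP//B3LYP-D3(BJ)/def2-SVP in the gas phase for the 4-cyanophenyl member, 39.5 kcal/mol, is lower than that for the acetyl member, 44.8 kcal/mol. On the size of the gap, the blind forecast of 3.0 kcal/mol for the gap by which the 4-cyanophenyl member would lie below the other, both barriers taken in electronic energy above the reactant at its lowest located minimum at ωB97M-V/def2-TZVP//B3LYP-D3(BJ)/def2-SVP in the gas phase, came out 2.3 kcal/mol too small. Side by side, the barrier in electronic energy above the reactant at its lowest located minimum at ωB97M-V/def2-TZVP//B3LYP-D3(BJ)/def2-SVP in the gas phase of the acetyl member lies 5.3 kcal/mol above that of the 4-cyanophenyl member.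

Now the transition states. Bond orders are Wiberg bond orders in the IAO basis and charges are IAO charges, at B3LYP-D3(BJ)/def2-SVP. The group stands on C1. The next bond to ask about is C1-O4, then C6-C2. C1-O4 is further along than C6-C2 at the transition state of the acetyl member, and C1-O4 is further along than C6-C2 at the transition state of the 4-cyanophenyl member. Going through the reacting atoms and bonds, the two members are about the same in the share of its change in bond order that C6-C2 has made, the share of its change in bond order that C1-O4 has made, the charge on C6, the charge on O4 and the charge on C2, all at the transition state. As for the position along the path, the transition state is central in both members.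

That leaves the atom carrying the changed group, C1: the charge on C1 at the transition state of the 4-cyanophenyl member, 0.04 e, is more positive than that at the transition state of the acetyl member, -0.01 e.

Then where the step ends, with carbon dioxide and the diene apart: the reaction energy in electronic energy between the separate, relaxed molecules of the two sides at ωB97M-V/def2-TZVP//B3LYP-D3(BJ)/def2-SVP in the gas phase for the acetyl member, -1.1 kcal/mol, is higher than that for the 4-cyanophenyl member, -2.3 kcal/mol.

One more pair of barriers to set beside these: the barrier in electronic energy above the reactant at its lowest located minimum at B3LYP-D3(BJ)/def2-SVP in the gas phase for the acetyl member, 37.6 kcal/mol, is higher than that for the 4-cyanophenyl member, 32.2 kcal/mol.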